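The structures of `CCC[C:6]#[N+:4][N-:7]/[CH:2]=[N:8]/C>>CCC[c:6]1[n:4][n:7][cH:2][n:8]1C` put a propyl group on C6 and a methyl group on N8, and these two atoms are the ends that meet. Between them runs a chain: C6 is joined to N4 by a triple bond, N4 to N7, N7 to C2, and C2 to N8 by a double bond. C2 carries a single hydrogen. N4 bears the formal positive charge and N7 the formal negative charge. C6-N8 forms, and it is the one new bond drawn. The product holds a five-membered ring with no formal charges. As drawn, from left to right, this step is a ring closure of an N-imidoyl nitrile imine to a 4H-1,2,4-triazole.

How high does the saddle point between these two ends stand? When one speaks of the barrier of this step, which number is meant, and how far do the quoted values lie apart once the kind of energy changes? Where does the path finish relative to the reactant?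

To fix the terms, unless the sentence names something else, read every energy as electronic energy at ωB97M-V/def2-TZVP on geometries from B3LYP-D3(BJ)/def2-SVP in the gas phase and every barrier as measured from the minimum at the reactant end of the path. The step has a 5.1 kcal/mol barrier above the minimum at the reactant end of the path, in electronic energy at ωB97M-V/def2-TZVP//B3LYP-D3(BJ)/def2-SVP in the gas phase. That figure is the starting point for a walk through the kinds of energy, and each entry below belongs to the same saddle point.

Zero-point energy is the next kind, and the step then shows a 4.5 kcal/mol barrier above the minimum at the reactant end of the path, in electronic energy with zero-point energy at ωB97M-V/def2-TZVP//B3LYP-D3(BJ)/def2-SVP in the gas phase. As a shift, at B3LYP-D3(BJ)/def2-SVP in the gas phase, electronic energy with zero-point energy in place of electronic energy moves the barrier, counted from the minimum at the reactant end of the path, by 0.6 kcal/mol: the two values count as about the same. Enthalpy brings a 4.0 kcal/mol barrier above the minimum at the reactant end of the path, in enthalpy at ωB97M-V/def2-TZVP//B3LYP-D3(BJ)/def2-SVP in the gas phase. As a shift, at B3LYP-D3(BJ)/def2-SVP in the gas phase, enthalpy in place of electronic energy lowers the barrier, counted from the minimum at the reactant end of the path, by 1.1 kcal/mol. Free energy then enters with a 5.2 kcal/mol barrier above the minimum at the reactant end of the path, in free energy (harmonic, 1 atm) at ωB97M-V/def2-TZVP//B3LYP-D3(BJ)/def2-SVP in the gas phase. Counted as a shift again, at B3LYP-D3(BJ)/def2-SVP in the gas phase, free energy (harmonic, 1 atm) in place of electronic energy moves the barrier, counted from the minimum at the reactant end of the path, by 0.1 kcal/mol: the two values count as about the same.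

The treatment of low modes after Grimme gives each vibration an entropy between that of a harmonic oscillator and that of a free rotor, closer to the rotor the softer the vibration, and it keeps zero-point energy and enthalpy harmonic. With that treatment in place, the step shows a 5.0 kcal/mol barrier above the minimum at the reactant end of the path, in free energy (low modes after Grimme, 1 atm) at ωB97M-V/def2-TZVP//B3LYP-D3(BJ)/def2-SVP in the gas phase. The standard state remains, and the harmonic treatment now carries a 5.2 kcal/mol barrier above the minimum at the reactant end of the path, in free energy (harmonic, 1 M) at ωB97M-V/def2-TZVP//B3LYP-D3(BJ)/def2-SVP in the gas phase. The low-mode treatment, at that same standard state, carries a 5.0 kcal/mol barrier above the minimum at the reactant end of the path, in free energy (low modes after Grimme, 1 M) at ωB97M-V/def2-TZVP//B3LYP-D3(BJ)/def2-SVP in the gas phase.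

The path shows a reaction energy that comes to -59.6 kcal/mol between the minima at the two ends of the path, in electronic energy at ωB97M-V/def2-TZVP//B3LYP-D3(BJ)/def2-SVP in the gas phase. The calculation gives a reaction energy that comes to -51.6 kcal/mol between the minima at the two ends of the path, in electronic energy at B3LYP-D3(BJ)/def2-SVP in the gas phase.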